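`N/[C:5](=[CH:7]\O)[NH:6][CH2:8][CH2:4]N`

An amino group and N6 sit on C5, and a hydroxyl group and one hydrogen sit on C7, in the step `N/[C:5](=[CH:7]\O)[NH:6][CH2:8][CH2:4]N>>N/[C:5]([C@@H:7](O)[CH2:4]N)=[NH+:6]/[CH2-:8]`. The steps classed with this one are steps that start from one molecule, taken from a public data set and computed anew; they share one pattern of bonds with it: a carbon-carbon bond forms, a carbon-carbon bond breaks, a carbon-nitrogen single bond becomes a double bond and a carbon-carbon double bond becomes a single bond. The class takes in which changing bonds share an atom and leaves out all else in a structure; in size the members go up to 9 non-hydrogen atoms. The reactant is a neutral open chain in which a double bond joins C5 to C7. N6 bears one hydrogen and links C5 to a two-carbon chain: C8 is the methylene group bonded to N6, and C4 is the methylene group next to it, which carries a terminal amino group. The step joins the amino-bearing end of this chain to the hydroxyl-bearing carbon: C4-C7 forms and C8-C4 breaks. C5-C7 drops to a single bond. The product is again a single open chain. In it, C7 is a stereocentre bearing the hydroxyl group, one hydrogen, C5 and C4; C5 is double-bonded to N6, which bears a formal positive charge and one hydrogen; and C8, a methylene end bonded to N6 alone, bears a formal negative charge. The two barriers told here count from the minimum at the reactant end of the path; in this class one molecule passes through the saddle point; all at B3LYP-D3(BJ)/def2-SVP in the gas phase, the geometries and harmonic frequencies too. The energy that vibrations keep at absolute zero, the zero-point energy, differs between starting point and saddle point: that difference is added to the electronic barrier. For this step the calculation gives 69.3 kcal/mol in electronic energy and 66.3 kcal/mol with zero-point energy: its correction is -3.0 kcal/mol. Over 36 counted steps of the class: a median correction of -2.8 kcal/mol, -3.6 kcal/mol to -1.4 kcal/mol for four in five; this step's correction lies inside that range. For a further step of the class: its electronic barrier less 2.8 kcal/mol, margin 1.4 kcal/mol: enough in at least four of five counted steps. 69.3 kcal/mol less 2.8 kcal/mol leaves 66.5 kcal/mol; computed: 66.3 kcal/mol; the gap, 0.2 kcal/mol, lies inside the margin. B3LYP-D3(BJ)/def2-SVP puts this step's electronic barrier too low: on the same geometries ωB97M-V/def2-TZVP gives 78.8 kcal/mol.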